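Reading `CC/[N:8]=[C:1](\C)[CH-:6][N+:5]#[C:3]C(OC)OC>>CC[n:8]1[c:1](C)[cH:6][n:5][c:3]1C(OC)OC`, one bond has to be made, C3-N8, and the drawing marks none as broken. The step drawn here, read from left to right, is a ring closure of a C-imidoyl nitrile ylide to an imidazole.

What stands on the reacting atoms? C3 is triply bonded to N5 and carries a carbon with two methoxy groups. N8 is doubly bonded to C1 and carries an ethyl group. C1 also bears a methyl group and is joined to C6, which has one hydrogen and the formal negative charge. N5, next to C6, has the formal positive charge. C3 and N8 are therefore the two ends of the chain N8, C1, C6, N5, C3.

What does the drawn product look like? The product `CC[n:8]1[c:1](C)[cH:6][n:5][c:3]1C(OC)OC` holds a five-membered ring and has no formal charges. In it, C3 is bonded to N5, to N8 and to the carbon with the methoxy groups. N8 keeps its ethyl group, C1 its methyl group and C6 its hydrogen.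

How far apart are C3 and N8 when the path crosses its saddle point? The optimised structure has a C3-N8 distance of 2.69 Å at the transition state, set against a C3-N8 distance of 1.38 Å at the product end of the path.

By bond order is meant the Wiberg bond order in the IAO basis, by charge the IAO charge, at B3LYP-D3(BJ)/def2-SVP. How much bond stands between the two atoms at that point? The structure carries a bond order of 0.16 for C3-N8 at the transition state, and C3-N8 has made 7% of its change in bond order.

Which orders do C6-C1, C3-N5 and C1-N8 have there? The calculation has a bond order of 1.14 for C6-C1, a bond order of 2.08 for C3-N5 and a bond order of 1.72 for C1-N8.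

Where between reactant and product does this structure lie? The saddle point is early.

Does charge pass between the two ends of the new bond on the way there? The structures hold -0.33 e on N8 at the reactant end of the path and -0.33 e on N8 at the transition state. At the other end stand 0.00 e on C3 at the reactant end of the path and 0.05 e on C3 at the transition state.

How high is the climb to the saddle point? Unless something else is named, barriers are counted from the reactant at its lowest located minimum and given in electronic energy, in the gas phase, at ωB97M-V/def2-TZVP//B3LYP-D3(BJ)/def2-SVP. The barrier in electronic energy above the reactant at its lowest located minimum in the gas phase, always with the saddle point and the minima on both sides as optimised at B3LYP-D3(BJ)/def2-SVP, comes to 2.7 kcal/mol at B3LYP-D3(BJ)/def2-SVP, 3.5 kcal/mol at M06-2X/6-311+G(d,p), 2.8 kcal/mol at PBE0-D3(BJ)/def2-SVP, 2.8 kcal/mol at ωB97X-D/6-311+G(d,p) and 2.5 kcal/mol at ωB97M-V/def2-TZVP.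

What does a continuum medium do to that climb? At B3LYP-D3(BJ)/def2-SVP, in electronic energy, the SMD (solvation model based on density) continuum model of acetonitrile in place of the gas phase moves the barrier, counted from the reactant at its lowest located minimum, by 0.6 kcal/mol: the two values count as about the same.

Where does the step end, once the ring has closed? The calculation arrives at a reaction energy that comes to -70.4 kcal/mol in electronic energy between the reactant and the product, each at its lowest located minimum at ωB97M-V/def2-TZVP//B3LYP-D3(BJ)/def2-SVP in the gas phase.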